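Two molecules meet here. One is the nitrone `CC/[CH:7]=[N+:1](/C)[O-:8]`: C7 carries an ethyl group and one hydrogen and is doubly bonded to N1, N1 carries a methyl group and the formal positive charge, and O8 on N1 carries the formal negative charge. The other is the internal alkyne `C[C:2]#[C:6]CC#N`. Its triple bond joins C2 and C6. C2 bears a methyl group. C6 bears a cyanomethyl group, whose methylene stands between the triple bond and the cyano group. C7 and O8 are the two ends of the nitrone unit, and C2 and C6 are the two atoms that can receive them.

Either end can reach either alkyne carbon, and this is the fork. On path 1, drawn as `CC/[CH:7]=[N+:1](/C)[O-:8].C[C:2]#[C:6]CC#N>>CC[C@@H:7]1[N:1](C)[O:8][C:6](CC#N)=[C:2]1C`, C7-C2 forms and O8-C6 forms. On path 2, drawn as `CC/[CH:7]=[N+:1](/C)[O-:8].C[C:2]#[C:6]CC#N>>CC[C@H:7]1[N:1](C)[O:8][C:2](C)=[C:6]1CC#N`, C7-C6 forms and O8-C2 forms. Each drawn product is a five-membered ring of N1, O8, C7 and the two former alkyne carbons, with a double bond between C2 and C6. In both, C7-N1 drops to a single bond. The same groups stand in the two products, on different ring positions: path 1 places the methyl-bearing C2 beside C7 and the cyanomethyl-bearing C6 beside O8, and path 2 exchanges these neighbours.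

From the structures one would expect the contest to rest on the two alkyne substituents. The forecaster reasoned that the cyano group would act on the triple bond only by induction through the methylene, and that this weak pull would leave C6 the slightly more electrophilic alkyne carbon, a ranking that is probably mistaken, since such a pull tends to make the far carbon, C2, the more electrophilic one. The forecaster thought that the oxygen end would be the more nucleophilic end of the dipole and, on that assumed ranking of the alkyne carbons, should bond to C6. The forecaster judged that C7 would be the more encumbered end and should pair with the smaller methyl-bearing C2. The forecaster argued that path 2 would force the ethyl group and the cyanomethyl group onto neighbouring ring carbons. The forecaster expected that path 1 would have the lower barrier.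

The level is ωB97M-V/def2-TZVP//B3LYP-D3(BJ)/def2-SVP in the gas phase and the energies are given in electronic energy, unless something else is named; a barrier is counted from the separated molecules. The blind forecast that path 1 would have the lower barrier does not hold: the barrier in electronic energy above the separated molecules at ωB97M-V/def2-TZVP//B3LYP-D3(BJ)/def2-SVP in the gas phase on path 1, 13.3 kcal/mol, and that on path 2, 12.6 kcal/mol, are about the same. Taken as a difference, the barrier in electronic energy above the separated molecules at ωB97M-V/def2-TZVP//B3LYP-D3(BJ)/def2-SVP in the gas phase of path 2 and that of path 1 lie 0.7 kcal/mol apart, which counts as about the same. Path 2 and path 1 lie too close to name a winner.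

In both transition states the reacting atoms form a ring of five atoms. Charges are IAO charges and bond orders are Wiberg bond orders in the IAO basis, at B3LYP-D3(BJ)/def2-SVP. As for the position along the path, the transition state is early in both paths. The two paths are about the same in the mean share of their change in bond order that the two forming bonds have made, the charge on C7, the charge on O8 and the synchronicity, all at the transition state.

The alkyne carbons are where the two transition states can be told apart. Taking the carbon that receives C7 and then the carbon that receives O8, the calculation has C2 with a charge of -0.09 e at the transition state of path 1, next to C6 with a charge of -0.01 e. The corresponding pair in the other transition state is C6 with a charge of -0.14 e at the transition state of path 2, next to C2 with a charge of 0.03 e.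

Each path ends in its own ring product, and the reaction energy in electronic energy between the separate, relaxed molecules of the two sides at ωB97M-V/def2-TZVP//B3LYP-D3(BJ)/def2-SVP in the gas phase on path 1, -50.1 kcal/mol, is higher than that on path 2, -52.5 kcal/mol. A second set of barriers comes with the optimised structures themselves: the barrier in electronic energy above the separated molecules at B3LYP-D3(BJ)/def2-SVP in the gas phase on path 1, 8.7 kcal/mol, and that on path 2, 7.9 kcal/mol, are about the same.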